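I start with the drawing: `O=[C:6]1[O:7][C@H:2]2[CH:10]=[CH:5][C@:11]1(Cl)[CH:1]=[C:9]2c1ccccn1>>O=[C:6]=[O:7].Cl[c:11]1[cH:5][cH:10][cH:2][c:9](-c2ccccn2)[cH:1]1`. A chlorine sits on C11, and C11 is also bonded to the carbonyl carbon C6. C2 carries a hydrogen and is bonded to the ring oxygen O7. C9, next to C2, carries the pyridyl group. C2 and C11 are the two bridgeheads. Three bridges join them: C10 and C5, C9 and C1, O7 and C6. I commit to that reading.

Two bonds must break as drawn: C11-C6 and C2-O7. O7-C6 rises to a double bond in the carbon dioxide that leaves. C1, C2, C5, C9, C10 and C11 stay behind as a benzene ring, with chlorine on C11 and the pyridyl group on C9.

As drawn, from left to right, this step is a retro-Diels-Alder loss of carbon dioxide from the bicyclic adduct of a 2-pyrone and an alkyne.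

Now the expectations, kept apart from the numbers. From the structures one would expect a strong driving force, since a benzene ring and carbon dioxide would both be gained. That drive should pull the transition state toward the reactant side, and the forecaster judged it central. The forecaster thought C11-C6 the stiffer bond, with less stabilization at C11 once it stretches. The forecaster reasoned that C2-O7 would run ahead of C11-C6. The forecaster pictured a single transition state with no intermediate. The forecaster argued that the same drive would keep the barrier from climbing higher, and it thought the chlorine and the pyridyl group would lower it somewhat.

I walk the path now, and I fix my terms for that. Unless something else is named, an energy here is an electronic energy at B3LYP-D3(BJ)/def2-SVP in the gas phase, and a barrier is counted from the minimum at the reactant end of the path. Bond orders are Wiberg bond orders in the IAO basis.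

I take C11-C6 and C2-O7 as my two gauges. At 3% of the stretch of the path in which the bonds change the electronic energy at B3LYP-D3(BJ)/def2-SVP in the gas phase is 3.4 kcal/mol above the minimum at the reactant end of the path, with C11-C6 at 1.61 Å (bond order 0.82), C2-O7 at 1.57 Å (0.82).

Where does the transition state lie? The transition state lies at 35% of the stretch of the path in which the bonds change. As for its character, the blind forecast that the transition state would be central holds: judged by how far the bond changes have come at the transition state, 40% on average (under 40% early, over 60% late), the transition state is central; the per cent of the stretch says where it lies on the way, which is another measure.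

How high is that saddle? The climb comes out as a barrier in electronic energy above the minimum at the reactant end of the path at ωB97M-V/def2-TZVP//B3LYP-D3(BJ)/def2-SVP in the gas phase that comes to 18.7 kcal/mol. Beside it stands a barrier in electronic energy above the minimum at the reactant end of the path at B3LYP-D3(BJ)/def2-SVP in the gas phase that comes to 13.9 kcal/mol. The blind forecast of 25.0 kcal/mol for the barrier in electronic energy above the minimum at the reactant end of the path at B3LYP-D3(BJ)/def2-SVP in the gas phase lies 11.1 kcal/mol over the calculated value.

Do the two bonds change together or one after the other? C11-C6 reaches half of its change at 45% of the stretch of the path in which the bonds change. C2-O7 reaches half of its change at 37% of that stretch. On the sequence, the blind forecast that C2-O7 would change before C11-C6 along the path has the numbers leaning for it: they put C2-O7 ahead, though not by enough on every measure for a firm call.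

I turn to the overall form of the path. The forecast that the path would run in one stage holds: the path runs in one stage.

I check C11-C6 and C2-O7 once more, on the far side of the saddle. At 50% of the stretch of the path in which the bonds change the electronic energy at B3LYP-D3(BJ)/def2-SVP in the gas phase is 9.9 kcal/mol above the minimum at the reactant end of the path, with C11-C6 at 1.97 Å (bond order 0.38), C2-O7 at 1.97 Å (0.29).

The point at 50% of that stretch is not the path's end: its energy stands 67.5 kcal/mol above the minimum at the product end of the path. The whole step comes out at a reaction energy of -57.6 kcal/mol in electronic energy between the minima at the two ends of the path at B3LYP-D3(BJ)/def2-SVP in the gas phase.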